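`C[C:1](C)=[CH2:5].C[CH2:6][NH:7]O`

I start with the ring of six atoms in which the bonds change: C1, C5, H7, N7, C6 and H6. I write the reaction out so that I can read it: `C[C:1](C)=[CH2:5].C[CH2:6][NH:7]O>>C/[CH:6]=[N:7]/O.C[CH:1](C)[CH3:5]`. Left side first. The partner `[CH2:5]=[C:1](C)C` has its double bond between C1 and C5, and C1 carries two methyl groups. The partner `C[CH2:6][NH:7]O` has H6 on C6 and H7 on N7. N7 also carries a hydroxyl group, and C6 a methyl group. Now the right side. In `C/[CH:6]=[N:7]/O`, C6 and N7 are joined by a double bond, and the hydroxyl group stays on N7. In `C[CH:1](C)[CH3:5]`, the former H6 sits on C1 and the former H7 sits on C5.

I can list the changes now. Two bonds form: C1-H6 and C5-H7. Two bonds break: H6-C6 and H7-N7. C1-C5 drops to a single bond. C6-N7 rises to a double bond. H6 travels from C6 to C1. H7 travels from N7 to C5. Both hydrogens leave the same molecule and arrive on the same double bond. That is what the structures give me. Everything else I have to ask of the calculation, so I fix my terms now. The bond orders are of Wiberg's kind, in the IAO basis. Energies are given in electronic energy at B3LYP-D3(BJ)/def2-SVP in the gas phase, unless something else is named, and a barrier is counted from the complex of the two partners.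

I follow the path from the reactant end to the product end. The path has a single stage. Where does the transition state lie? The transition state comes at 37% of the stretch of the path in which the bonds change. How high does it stand? The calculation finds a 36.9 kcal/mol barrier in electronic energy above the complex of the two partners at B3LYP-D3(BJ)/def2-SVP in the gas phase. Right beside it stands a 45.5 kcal/mol barrier in electronic energy above the complex of the two partners at ωB97M-V/def2-TZVP//B3LYP-D3(BJ)/def2-SVP in the gas phase.

What do C1-H6, C5-H7, H6-C6 and H7-N7 look like there? 37% into the stretch of the path in which the bonds change, the electronic energy at B3LYP-D3(BJ)/def2-SVP in the gas phase stands at 36.9 kcal/mol above the complex of the two partners; C1-H6 is 1.52 Å long (bond order 0.32), C5-H7 is 1.31 Å long (0.51), H6-C6 is 1.25 Å long (0.61), H7-N7 is 1.37 Å long (0.41). I stay at this point and compare. Which of the two new bonds has come further there? At the transition state, C5-H7 is further along than C1-H6. Which of the two breaking bonds has come further there? At the transition state, H6-C6 is less advanced than H7-N7. And how does C5-H7 stand against H6-C6? At the transition state, C5-H7 is further along than H6-C6. How far have the bond changes come across the whole ring? Judged by how far the bond changes have come, the transition state is central.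

Then I look at H6 and H7 once more. 77% into the stretch of the path in which the bonds change, the electronic energy at B3LYP-D3(BJ)/def2-SVP in the gas phase stands at 8.1 kcal/mol above the complex of the two partners; C1-H6 is 1.10 Å long (bond order 0.85), C5-H7 is 1.08 Å long (0.90), H6-C6 is 1.73 Å long (0.08), H7-N7 is 1.85 Å long (0.06). At 77% of that stretch the path is not yet at its end: the energy there lies 22.0 kcal/mol above the minimum at the product end of the path. The whole step has a reaction energy in electronic energy between the minima at the two ends of the path at B3LYP-D3(BJ)/def2-SVP in the gas phase that comes to -13.9 kcal/mol.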